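`[N-:8]=[N+:7]=[O:5].COC[CH:9]=[C:2](C)C>>COC[C@@H:9]1[O:5][N:7]=[N:8][C:2]1(C)C`

`[N-:8]=[N+:7]=[O:5].C[C:2](C)=[CH:9]Oc1ccccc1>>C[C:2]1(C)[N:8]=[N:7][O:5][C@H:9]1Oc1ccccc1`

The two reactions drawn here belong to one class: read from left to right, each is a 1,3-dipolar cycloaddition of nitrous oxide to an alkene.

Same in both: the nitrous oxide, a three-atom chain of N8, N7 and O5 with N7 in the middle, drawn with double bonds on each side of N7, a negative charge on N8 and a positive charge on N7. Also the same: the alkene's carbon-carbon double bond between C9 and C2, with two methyl groups on C2 and one hydrogen on C9. In the methoxymethyl member and the phenoxy member alike, O5-C9 forms and N8-C2 forms. C9-C2 drops to a single bond, and O5-N7 drops to a single bond. The one group that differs stands directly on C9, an alkene carbon and an atom that takes a new bond. In the methoxymethyl member, that group is a methylene carbon bonded to C9, carrying an oxygen with a methyl group on it. In the phenoxy member, it is an oxygen bonded to C9, carrying a benzene ring. Each product is a five-membered ring running C9, O5, N7, N8, C2 and back to C9, with a nitrogen-nitrogen double bond and neither formal charge left. C2 keeps both methyl groups, and C9 is a stereocentre as drawn, holding its hydrogen and the varied group.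

The kind of energy and the medium stay the same throughout: electronic energy, in the gas phase; gaps of 1.0 kcal/mol or less are left uncalled; each structure is the one optimised at B3LYP-D3(BJ)/def2-SVP, whatever the level of its energy; the zero of both barriers is the separated molecules.

The methoxymethyl member's barrier stands at 23.5 kcal/mol and the phenoxy member's at 21.7 kcal/mol at B3LYP-D3(BJ)/def2-SVP; the phenoxy member's is the lower by 1.8 kcal/mol.

The barriers at ωB97M-V/def2-TZVP are 29.3 kcal/mol for the methoxymethyl member and 27.9 kcal/mol for the phenoxy member: the two lie 1.4 kcal/mol apart, and the phenoxy member has the lower barrier.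

The barriers move by +5.8 kcal/mol for the methoxymethyl member and by +6.2 kcal/mol for the phenoxy member between B3LYP-D3(BJ)/def2-SVP and ωB97M-V/def2-TZVP; with its sign, as the phenoxy member's barrier less the methoxymethyl member's, the gap reads -1.8 kcal/mol and then -1.4 kcal/mol: a move of 0.4 kcal/mol.

Taking the counted pairs of the class together, 214 pairs of 201 reactions, the same change of level moves a barrier by 5.4 kcal/mol in the median and a pair's gap by 0.4 kcal/mol, sizes without sign; eight of ten gaps move by 0.9 kcal/mol or less; 120 of the pairs have a gap that is called at B3LYP-D3(BJ)/def2-SVP: at ωB97M-V/def2-TZVP the order is kept in 100 of these, turned round in none and too close to call in 20; the count takes in this pair too.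

For a further pair of this class, the gap at ωB97M-V/def2-TZVP is usually found within 0.9 kcal/mol of the gap at B3LYP-D3(BJ)/def2-SVP; a single barrier is another matter: its median move, 5.4 kcal/mol, is at least twice the gap's, 0.4 kcal/mol; how true either level is lies outside these numbers.

This pair's gap moves by 0.4 kcal/mol, within the allowance of 0.9 kcal/mol; the pair's order holds: the phenoxy member has the lower barrier at B3LYP-D3(BJ)/def2-SVP and at ωB97M-V/def2-TZVP.

How often such an estimate holds was counted on some computed cases of the class; for further cases it may hold less often.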